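`FC(F)(F)/[C:9]([CH:8]=[CH2:7])=[CH:1]/[CH:5]=[CH:2]\[CH3:4]`

At one end of each chain stands C4, a terminal carbon bearing three hydrogens, and at the other end stands C7, a terminal methylene carbon. Both carry only hydrogen, and H4 passes between them: H4-C4 breaks and H4-C7 forms. For the trifluoromethyl member the step is `FC(F)(F)/[C:9]([CH:8]=[CH2:7])=[CH:1]/[CH:5]=[CH:2]\[CH3:4]>>FC(F)(F)[C:9](=[CH:8]/[CH3:7])/[CH:1]=[CH:5]\[CH:2]=[CH2:4]`, and for the methyl member it is `C/[C:9]([CH:8]=[CH2:7])=[CH:1]/[CH:5]=[CH:2]\[CH3:4]>>C[C:9](=[CH:8]/[CH3:7])/[CH:1]=[CH:5]\[CH:2]=[CH2:4]`. The two reactants, `[CH2:7]=[CH:8]/[C:9](=[CH:1]\[CH:5]=[CH:2]/[CH3:4])C(F)(F)F` and `[CH2:7]=[CH:8]/[C:9](C)=[CH:1]\[CH:5]=[CH:2]/[CH3:4]`, differ only in the group on C9. That carbon exchanges no hydrogen. It is joined to C1 and C8, and C8 is joined to C7. C9 does take part in the shift of the three double bonds: C1-C9 drops to a single bond and C9-C8 rises to a double bond. In the same step, C8-C7 drops to a single bond, C5-C1 rises to a double bond, C2-C5 drops to a single bond and C4-C2 rises to a double bond.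

The forecaster pictured a coiled transition state with delocalized density along the chain. It reasoned that the odd carbons would bear the larger share of that density. The forecaster argued that a trifluoromethyl group on C9 would draw on this density and stabilize the transition state. A methyl group would give no comparable benefit, and it would slightly stabilize the reactant double bond at C9. The forecaster expected the lower barrier for the trifluoromethyl member. The forecaster judged an electronic effect at a non-reacting carbon to be modest, and it guessed a figure for the gap.

The level is ωB97M-V/def2-TZVP//B3LYP-D3(BJ)/def2-SVP in the gas phase and the energies are given in electronic energy, unless something else is named; a barrier is counted from the reactant at its lowest located minimum. Now the direction of the effect: the blind forecast that the trifluoromethyl member would have the lower barrier holds: the barrier in electronic energy above the reactant at its lowest located minimum at ωB97M-V/def2-TZVP//B3LYP-D3(BJ)/def2-SVP in the gas phase for the methyl member, 30.2 kcal/mol, is higher than that for the trifluoromethyl member, 27.8 kcal/mol. The blind forecast of 1.5 kcal/mol for the gap by which the trifluoromethyl member would lie below the other, both barriers taken in electronic energy above the reactant at its lowest located minimum at ωB97M-V/def2-TZVP//B3LYP-D3(BJ)/def2-SVP in the gas phase, came out 0.9 kcal/mol too small, which counts as a hit. From one member to the other, the barrier in electronic energy above the reactant at its lowest located minimum at ωB97M-V/def2-TZVP//B3LYP-D3(BJ)/def2-SVP in the gas phase of the trifluoromethyl member lies 2.4 kcal/mol below that of the methyl member.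

The next question concerns the hydrogen in transit between C4 and C7. Bond orders are Wiberg bond orders in the IAO basis and charges are IAO charges, at B3LYP-D3(BJ)/def2-SVP. At the transition state of the trifluoromethyl member, H4-C4 and H4-C7 are about equally far along, and H4-C4 and H4-C7 are about equally far along at the transition state of the methyl member. The transition state is central in both members. Across the pair, the two members are about the same in the share of its change in bond order that H4-C7 has made, the share of its change in bond order that H4-C4 has made, the charge on H4, the charge on C4 and the charge on C7, all at the transition state.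

The step ends in `[CH2:4]=[CH:2]/[CH:5]=[CH:1]\[C:9](=[CH:8]/[CH3:7])C(F)(F)F` for the trifluoromethyl member and in `[CH2:4]=[CH:2]/[CH:5]=[CH:1]\[C:9](C)=[CH:8]/[CH3:7]` for the methyl member, with the former H4 now bonded to C7. For these two end points, the reaction energy in electronic energy between the separate, relaxed molecules of the two sides at ωB97M-V/def2-TZVP//B3LYP-D3(BJ)/def2-SVP in the gas phase for the trifluoromethyl member, -0.8 kcal/mol, is lower than that for the methyl member, 3.4 kcal/mol. Finally, the barrier in electronic energy above the reactant at its lowest located minimum at B3LYP-D3(BJ)/def2-SVP in the gas phase for the methyl member, 24.3 kcal/mol, is higher than that for the trifluoromethyl member, 22.2 kcal/mol.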